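What barrier does the calculation give for the step `[H]/N=C(/N)[NH:8][O:3][CH2:6]C>>[H]/N=C(/N)[N@H+:8]([O-:3])[CH2:6]C`, where on the path does the transition state lie, and how do the two bonds change along the way?

On the left of the arrow, O3 carries the ethyl group through its methylene carbon C6. On its other side O3 is bonded to N8. N8 carries one hydrogen and is bonded to a neighbouring carbon, and that carbon also carries an amino nitrogen and a doubly bonded nitrogen with its own hydrogen. On the right of the arrow, the ethyl group stands on N8. N8 therefore has four bonds, to hydrogen, to O3, to C6 and to the neighbouring carbon, and it bears a formal positive charge. O3 keeps only its bond to N8 and bears a formal negative charge. Comparing the two sides, C6-N8 forms and C6-O3 breaks, and the rest of the drawing stays as it is.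

From these structures one would expect the ethyl group to walk one atom along the nitrogen-oxygen bond. The forecaster pictured C6 bonded partially to O3 and N8 at once. It reasoned that such a shift of an alkyl carbon would be intrinsically costly, because the migrating carbon would have to hold both partial bonds with its single available orbital. It also expected the lone pairs on nitrogen and oxygen to be poorly aligned to assist a front-side exchange. The forecaster mistakenly allowed that the nitrogens on the carbon next to N8 could delocalize some of the positive charge (with four single bonds, N8 cannot conjugate with them), but it judged that a separated charge pair would still be much less stable than the neutral reactant. It concluded that the step would be strongly uphill and that the transition state would be late, close to the product side. The forecaster argued that C6-O3 should change earlier than C6-N8, since oxygen should be the better leaving partner and the nitrogen lone pair should engage only once the carbon had loosened from oxygen. It expected the two changes to overlap heavily in a single smooth event, so that the path would run in one stage. The forecaster reasoned that the intrinsic cost and the uphill reaction together would fix the height of the barrier.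

Now to the path itself. As the convention for all that comes, energies are given in electronic energy at B3LYP-D3(BJ)/def2-SVP in the gas phase, unless something else is named, and a barrier is counted from the minimum at the reactant end of the path. For the two bonds, the bond orders are of Wiberg's kind, in the IAO basis and the charges are IAO charges.

The atoms to watch are C6 and its two partners, O3 and N8. 7% into the stretch of the path in which the bonds change, the electronic energy at B3LYP-D3(BJ)/def2-SVP in the gas phase stands at 40.9 kcal/mol above the minimum at the reactant end of the path; C6-N8 is 2.09 Å long (bond order 0.02), C6-O3 is 1.67 Å long (0.84).

Where is the top of the path? The transition state lies at 64% of the stretch of the path in which the bonds change. What do the two bonds around C6 look like at that top? 64% into the stretch of the path in which the bonds change, the electronic energy at B3LYP-D3(BJ)/def2-SVP in the gas phase stands at 75.3 kcal/mol above the minimum at the reactant end of the path; C6-N8 is 1.88 Å long (bond order 0.43), C6-O3 is 1.92 Å long (0.36).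

How high is that top? Its height comes out as a 75.3 kcal/mol barrier in electronic energy above the minimum at the reactant end of the path at B3LYP-D3(BJ)/def2-SVP in the gas phase, beside a 74.7 kcal/mol barrier in electronic energy above the minimum at the reactant end of the path at ωB97M-V/def2-TZVP//B3LYP-D3(BJ)/def2-SVP in the gas phase. On the height, the blind forecast of 48.0 kcal/mol for the barrier in electronic energy above the minimum at the reactant end of the path at B3LYP-D3(BJ)/def2-SVP in the gas phase lies 27.3 kcal/mol under the calculated value. Turning to the place of the top on the path, the blind forecast that the transition state would be late does not hold: judged by how far the bond changes have come, the transition state is central.

Where does each bond make its change? C6-O3 is half changed at 53% of the stretch of the path in which the bonds change; C6-N8 is half changed at 66% of that stretch. For the sequence of the two changes, the blind forecast that C6-O3 would change before C6-N8 along the path has the numbers leaning in its favour: they put C6-O3 ahead, though not by enough on every measure for a firm call. The forecast that the path would run in one stage holds: along the path the bonds change in one stage.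

The last point to look at lies on the far side of the top, with C6 still between its two partners. 95% into the stretch of the path in which the bonds change, the electronic energy at B3LYP-D3(BJ)/def2-SVP in the gas phase stands at 63.6 kcal/mol above the minimum at the reactant end of the path; C6-N8 is 1.75 Å long (bond order 0.78), C6-O3 is 2.04 Å long (0.06). At 95% of that stretch the path is not yet at its end: the energy there lies 46.2 kcal/mol above the minimum at the product end of the path. The calculation gives a 17.4 kcal/mol reaction energy in electronic energy between the minima at the two ends of the path at B3LYP-D3(BJ)/def2-SVP in the gas phase.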